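Begin with what lay on the forecaster's desk: the structures, the bonds that change, the level and the medium. It saw not one number of the calculation, and that is the whole point of today's case. Here is the step as it reached the forecaster, and as it now reaches you: `Fc1ccccc1[C:7](=[O:4])/[CH:9]=[CH:8]\[O:1][SiH3:5]>>Fc1ccccc1/[C:7]([O:4][SiH3:5])=[CH:9]/[CH:8]=[O:1]`.

The step drawn here, read from left to right, is a 1,5-shift of a silyl group between the two oxygens of a silyl enol ether of a 1,3-dicarbonyl compound.

What can you read off the drawing? On the left, Si5 is bonded to O1 and O1 is bonded to C8. C8 is doubly bonded to C9, C9 is bonded to C7, and C7 carries both the fluorophenyl ring and O4 as its carbonyl oxygen. On the right, Si5 is bonded to O4, and C8 now carries O1 as its carbonyl oxygen. So the O4-Si5 bond forms and the O1-Si5 bond breaks. Along the backbone, O4-C7 drops to a single bond, C7-C9 rises to a double bond, C9-C8 drops to a single bond and C8-O1 rises to a double bond.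

What would somebody make of this with no computer at hand? The forecaster reasoned that the geometry of the enol ether had O1 and O4 preorganized for the shift. It pictured silicon bridging the two oxygens at the transition state. The forecaster assumed that silicon would expand its coordination readily, and that this would help to hold the barrier down. A silyl group this small should add nothing to that barrier through its size. The forecaster thought the fluorophenyl group would conjugate with the ketone on one side and with the enol double bond on the other, so the energies of the two ends should be close. From a balanced step and a symmetric-looking bridge, the forecaster concluded that the transition state would be central. Both silicon-oxygen distances were expected to stretch from a normal single bond to nearly equal values. The forecaster argued that the breaking bond O1-Si5 would be marginally longer than the forming bond O4-Si5 because the aryl-conjugated O4 would attract silicon somewhat more strongly.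

Now open the calculation. How high is the climb? Energies are given in enthalpy at ωB97M-V/def2-TZVP//B3LYP-D3(BJ)/def2-SVP in the gas phase and a barrier is counted from the reactant at its lowest located minimum, unless something else is named. For this step the calculation gives a barrier of 4.8 kcal/mol at ωB97M-V/def2-TZVP//B3LYP-D3(BJ)/def2-SVP in the gas phase, in enthalpy, above the reactant at its lowest located minimum. The blind forecast of 18.0 kcal/mol for the barrier in enthalpy above the reactant at its lowest located minimum at ωB97M-V/def2-TZVP//B3LYP-D3(BJ)/def2-SVP in the gas phase was 13.2 kcal/mol too high.

And the product side of the step? Computed, it comes with a reaction energy of 0.9 kcal/mol at ωB97M-V/def2-TZVP//B3LYP-D3(BJ)/def2-SVP in the gas phase, in enthalpy, between the reactant and the product, each at its lowest located minimum. The path runs in one stage.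

Turn next to the geometry around silicon. Take O1-Si5, the bond that breaks, and ask what happens to its length. The optimised structures have O1-Si5 measuring 1.72 Å at the reactant end of the path, then O1-Si5 measuring 1.90 Å at the transition state. For this bond, the forecast of 1.95 Å for O1-Si5 was 0.05 Å too long, which counts as a hit.

Now take O4-Si5, the bond that forms. On the computed path you meet O4-Si5 measuring 1.72 Å at the product end of the path, and beside it O4-Si5 measuring 1.90 Å at the transition state. The forecast of 1.92 Å for O4-Si5 was 0.02 Å too long, which counts as a hit.

Lengths are one measure. How far have the bonds come in electronic terms? By bond order is meant the Wiberg bond order in the IAO basis, by charge the IAO charge, at B3LYP-D3(BJ)/def2-SVP. Around silicon you find an O4-Si5 bond order of 0.47 at the transition state and an O1-Si5 bond order of 0.48. The backbone bonds with a rising order show a C7-C9 bond order of 1.32 and a C8-O1 bond order of 1.42. Their two neighbours show an O4-C7 bond order of 1.37 and a C9-C8 bond order of 1.40.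

What about the charges? Set each one beside its reactant value. Silicon has 0.87 e on Si5 at the reactant end of the path and 0.85 e on Si5 at the transition state. The oxygen of the breaking bond has -0.51 e on O1 at the reactant end of the path and -0.45 e on O1 at the transition state. The oxygen of the forming bond has -0.45 e on O4 at the reactant end of the path and -0.47 e on O4 at the transition state.

Now put the progress of the two silicon bonds into figures. O4-Si5 stands at 61% of its change in bond order. O1-Si5 stands at 40% of its change in bond order. On average the two forming and breaking bonds stand at 51% of their change in bond order. On the look of the saddle, the blind forecast that the transition state would be central holds: the saddle point is central.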